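The bonds to be made in `Fc1ccc([C:4]#[N+:3][CH2-:1])cc1.CC(C)[C:8]#[CH:2]>>CC(C)[C:8]1=[CH:2][C:4](c2ccc(F)cc2)=[N:3][CH2:1]1` are C4-C2 and C1-C8, and the drawing shows none that breaks. C1, N3 and C4 belong to one partner, `[CH2-:1][N+:3]#[C:4]c1ccc(F)cc1`: C1 is the methylene end on N3, and C4 carries the fluorinated benzene ring. C2 and C8 are the two carbons of the triple bond in the other partner, `[CH:2]#[C:8]C(C)C`. C2-C8, drawn triple there, is drawn double in the product, and N3-C4 likewise goes from triple to double. The product is a five-membered ring with one nitrogen in it.

The second reaction, `Fc1ccc([C:4]#[N+:3][CH2-:1])cc1.COC[C:8]#[CH:2]>>COC[C:8]1=[CH:2][C:4](c2ccc(F)cc2)=[N:3][CH2:1]1`, differs in one group: methoxymethyl takes the place of isopropyl on C8. C8 is a reacting atom, the one at which C1-C8 forms. C2, at the other end of the triple bond, carries hydrogen in both members and forms C4-C2. What does this swap do to the barrier? Does it touch the bond at C8 alone, or C4-C2 as well? Where does each reaction end?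

Throughout, energies are given in electronic energy at ωB97M-V/def2-TZVP//B3LYP-D3(BJ)/def2-SVP in the gas phase and a barrier is counted from the separated molecules, unless something else is named. On the swap itself, from the methoxymethyl member to the isopropyl member the barrier in electronic energy above the separated molecules at ωB97M-V/def2-TZVP//B3LYP-D3(BJ)/def2-SVP in the gas phase goes up by 2.8 kcal/mol, from 7.2 kcal/mol to 10.0 kcal/mol.

The two transition states come next. The bond at the carbon that carries the group is C1-C8, and here the two structures can be laid side by side: C1-C8 at the transition state of the methoxymethyl member, 2.55 Å, is longer than that bond at the transition state of the isopropyl member, 2.50 Å. For the progress of each bond, by bond order is meant the Wiberg bond order in the IAO basis, at B3LYP-D3(BJ)/def2-SVP. Turning to the other new bond and to the shares of change, the two members are about the same in the C4-C2 distance, the share of its change in bond order that C4-C2 has made and the share of its change in bond order that C1-C8 has made, all at the transition state.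

Each member also has its own pair of bonds to compare. C4-C2 at the transition state of the methoxymethyl member, 2.43 Å, is shorter than C1-C8, 2.55 Å, and at the transition state of the methoxymethyl member, C4-C2 and C1-C8 are about equally far along. C1-C8 at the transition state of the isopropyl member, 2.50 Å, is longer than C4-C2, 2.45 Å, and C1-C8 and C4-C2 are about equally far along at the transition state of the isopropyl member. Where on the path between the two ends do these structures lie? The transition state is early in both members.

At the end of the step, with both rings closed, the reaction energy in electronic energy between the separate, relaxed molecules of the two sides at ωB97M-V/def2-TZVP//B3LYP-D3(BJ)/def2-SVP in the gas phase for the methoxymethyl member, -97.7 kcal/mol, is lower than that for the isopropyl member, -96.1 kcal/mol. Beside the first pair of barriers stands a second one: the barrier in electronic energy above the separated molecules at B3LYP-D3(BJ)/def2-SVP in the gas phase for the methoxymethyl member, 4.3 kcal/mol, is lower than that for the isopropyl member, 7.2 kcal/mol.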